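`CC(C)(C)[C@@H:1]1[C:5](C)=[CH:8][O:2]1`

A tert-butyl group and a hydrogen sit on C1, a methyl group and a ring double bond sit on C5, a hydrogen sits on C8, and O2 carries nothing beyond its two ring bonds, as the reaction drawn here has it: `CC(C)(C)[C@@H:1]1[C:5](C)=[CH:8][O:2]1>>CC(C)(C)/[CH:1]=[C:5](\C)[CH:8]=[O:2]`. The step drawn here, read from left to right, is a four-electron ring opening of a 2H-oxete.

What is the starting molecule? It is a ring of four atoms, running C1, C5, C8, O2 and back to C1. C5 and C8 share the one double bond of the ring, while C1 is its one saturated carbon. O2 links C8 to C1, so the ring oxygen has an alkene carbon on one side and the saturated carbon on the other. C1 is also the one stereocentre of the molecule, and the drawing fixes its configuration.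

Which bonds change? The single bond O2-C1 breaks, and the ring opens there. O2-C8 rises to a double bond. C5-C1 rises to a double bond. C8-C5 drops to a single bond. The bonds to the tert-butyl group, to the methyl group and to the two hydrogens stay as drawn, and no atom enters or leaves.

What is new in the product? It is an open chain, an unsaturated aldehyde, with O2 as the aldehyde oxygen on C8. The stereocentre at C1 is gone. In its place stands a double bond of fixed configuration, drawn with the tert-butyl group and the methyl group on the same side.

Counted from the reactant at its lowest located minimum; in this class one molecule passes through the saddle point; all at B3LYP-D3(BJ)/def2-SVP in the gas phase, the geometries and harmonic frequencies too. Zero-point energy is what a molecule's vibrations keep at absolute zero; a barrier takes in its change from starting point to saddle point. In electronic energy 25.6 kcal/mol, with zero-point energy 24.0 kcal/mol: this reaction's correction comes to -1.6 kcal/mol. Four in five of 212 counted reactions of the class show a correction from -2.0 kcal/mol to -1.3 kcal/mol, median -1.8 kcal/mol. For a further reaction of the class: its electronic barrier less 1.8 kcal/mol, margin 0.5 kcal/mol: enough in at least four of five counted reactions. 25.6 kcal/mol less 1.8 kcal/mol leaves 23.8 kcal/mol; computed: 24.0 kcal/mol; the gap, 0.2 kcal/mol, lies inside the margin.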